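`CO[c:4]1o[cH:1][cH:2][cH:8]1.c1cc(C[CH:5]=[O:6])co1`

Question: for this one step, which numbers can be called its barrier, and what separates them?

The bonds change in a ring of six reacting atoms, C4, C8, C2, C1, O6 and C5, and the transition state is endo, in the step `CO[c:4]1o[cH:1][cH:2][cH:8]1.c1cc(C[CH:5]=[O:6])co1>>CO[C@:4]12O[C@H:1]([CH:2]=[CH:8]1)[O:6][C@@H:5]2Cc1ccoc1`. As drawn, from left to right, this step is a hetero-Diels-Alder reaction of a diene with a heterodienophile. C4 is the ring carbon of the furan that carries the methoxy group, C1 is the other carbon next to the ring oxygen, and C5 and O6 are the aldehyde carbon and oxygen of the second molecule, whose methylene links them to a second furan. Two bonds form, C4-C5 and C1-O6. C5-O6 drops to a single bond. C4-C8 and C2-C1 drop to single bonds, and C8-C2 rises to a double bond. The product keeps the former ring oxygen as a bridge between C4 and C1, and the furan on the methylene stands unchanged as drawn.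

Three things are open. How high does the saddle point stand? From which starting point is that height counted? And how does it read when the same structures are taken to other levels?

What follows is electronic energy at ωB97M-V/def2-TZVP on geometries from B3LYP-D3(BJ)/def2-SVP in the gas phase, with each barrier counted from the separated molecules, wherever nothing else is named. For the endo saddle point the calculation finds a barrier that comes to 24.5 kcal/mol above the separated molecules, in electronic energy at ωB97M-V/def2-TZVP//B3LYP-D3(BJ)/def2-SVP in the gas phase.

That count begins with the two molecules apart. The path itself begins elsewhere, at the minimum in which the two partners already lie together. The same saddle point has a barrier that comes to 28.4 kcal/mol above the complex of the two partners, in electronic energy at ωB97M-V/def2-TZVP//B3LYP-D3(BJ)/def2-SVP in the gas phase. How far apart do the two zeros lie? Counted from the complex of the two partners the barrier in electronic energy at B3LYP-D3(BJ)/def2-SVP in the gas phase is 6.1 kcal/mol higher than counted from the separated molecules. The depth of the complex is no sharp number here: in a double-zeta basis close partners borrow each other's basis functions, and that lowers both the complex and the transition state by a few kcal/mol against the separated molecules.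

Now the structures stay fixed and the method behind the energy changes. Level after level on the same structures (the saddle point and the minima on both sides, from B3LYP-D3(BJ)/def2-SVP), the barrier in electronic energy above the separated molecules in the gas phase reads 21.7 kcal/mol at B3LYP-D3(BJ)/def2-SVP, 29.9 kcal/mol at B3LYP/6-31G(d), 22.1 kcal/mol at PBE0-D3(BJ)/def2-TZVP, 23.4 kcal/mol at ωB97X-D/def2-SVP and 24.5 kcal/mol at ωB97M-V/def2-TZVP. Each reading can also be set against the one from the level that produced the geometries. First, going from B3LYP-D3(BJ)/def2-SVP to B3LYP/6-31G(d)//B3LYP-D3(BJ)/def2-SVP, in electronic energy in the gas phase, raises the barrier, counted from the separated molecules, by 8.2 kcal/mol. Next, going from B3LYP-D3(BJ)/def2-SVP to ωB97X-D/def2-SVP//B3LYP-D3(BJ)/def2-SVP, in electronic energy in the gas phase, raises the barrier, counted from the separated molecules, by 1.7 kcal/mol. Then, going from B3LYP-D3(BJ)/def2-SVP to PBE0-D3(BJ)/def2-TZVP//B3LYP-D3(BJ)/def2-SVP, in electronic energy in the gas phase, moves the barrier, counted from the separated molecules, by 0.4 kcal/mol: the two values count as about the same.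

Where does the step lead? The two minima at the ends of the path carry a number of their own. The path has a reaction energy that comes to 8.9 kcal/mol between the minima at the two ends of the path, in electronic energy at B3LYP-D3(BJ)/def2-SVP in the gas phase. The step shows a reaction energy that comes to 2.6 kcal/mol between the minima at the two ends of the path, in electronic energy at ωB97M-V/def2-TZVP//B3LYP-D3(BJ)/def2-SVP in the gas phase.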